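The bonds to sort out all lie in the four-membered ring of the reactant, and the reaction as drawn is `CC[C@@H:1]1[CH2:4][C:9](c2ccccc2)=[N:7]1>>CC/[CH:1]=[N:7]/[C:9](c1ccccc1)=[CH2:4]`. C4-C1 is lost, and no new link between atoms appears. C4-C9 rises to a double bond, N7-C1 rises to a double bond, and C9-N7 drops to a single bond. Two electron pairs have to shift around the ring. The ring carbon C1 carries the ethyl group and C9 carries the phenyl group. In the open chain, C4 is a methylene end on C9, and N7 links C9 to C1. As drawn, from left to right, this step is a four-electron ring opening of a 1-azetine.

A barrier in a paper belongs to a level, so the setup comes first. The saddle point and the minima on both sides were optimised at B3LYP-D3(BJ)/def2-SVP, and every other level here is a single point on those structures. For a chemist planning around this ring, three things are open. How high is the barrier at each level? How far apart do the levels put it? What is the reaction energy at each level, and does its sign stay the same?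

Barriers are counted from the reactant at its lowest located minimum; unless something else is named they are given in electronic energy, in the gas phase, at B3LYP-D3(BJ)/def2-SVP. The calculation assigns the ring opening a barrier of 33.0 kcal/mol in electronic energy above the reactant at its lowest located minimum at B3LYP-D3(BJ)/def2-SVP in the gas phase. Next comes a barrier of 34.6 kcal/mol in electronic energy above the reactant at its lowest located minimum at PBE0-D3(BJ)/def2-TZVP//B3LYP-D3(BJ)/def2-SVP in the gas phase. The third calculation assigns the step a barrier of 35.7 kcal/mol in electronic energy above the reactant at its lowest located minimum at ωB97M-V/def2-TZVP//B3LYP-D3(BJ)/def2-SVP in the gas phase.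

Now the ring against the open chain. For these two molecules, the starting figure is a reaction energy in electronic energy between the separate, relaxed molecules of the two sides at B3LYP-D3(BJ)/def2-SVP in the gas phase that comes to -3.4 kcal/mol. Next comes a reaction energy in electronic energy between the separate, relaxed molecules of the two sides at PBE0-D3(BJ)/def2-TZVP//B3LYP-D3(BJ)/def2-SVP in the gas phase that comes to 0.9 kcal/mol. The third figure is a reaction energy in electronic energy between the separate, relaxed molecules of the two sides at ωB97M-V/def2-TZVP//B3LYP-D3(BJ)/def2-SVP in the gas phase that comes to 0.3 kcal/mol.

Back to the barrier, and to the gap between each single point and the level of the geometry. In electronic energy in the gas phase, the change from B3LYP-D3(BJ)/def2-SVP to PBE0-D3(BJ)/def2-TZVP//B3LYP-D3(BJ)/def2-SVP raises the barrier, counted from the reactant at its lowest located minimum, by 1.6 kcal/mol. For the remaining single point, in electronic energy in the gas phase, the change from B3LYP-D3(BJ)/def2-SVP to ωB97M-V/def2-TZVP//B3LYP-D3(BJ)/def2-SVP raises the barrier, counted from the reactant at its lowest located minimum, by 2.7 kcal/mol.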